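Start with the drawing: `COC(=O)[C:7]#[N+:2][S-:3].CC(=O)O[C:5]1=[CH:4]CCC1>>COC(=O)[C:7]1=[N:2][S:3][C@@H:4]2CCC[C@:5]12OC(C)=O`. In the left-hand molecule the methyl ester group sits on C7, the carbon with the triple bond to N2, and S3 is the end atom on N2, with the formal plus on N2 and the formal minus on S3. In the right-hand molecule the acetoxy group sits on C5, one end of the C5-C4 double bond in a five-membered carbon ring, and C4 carries one hydrogen. Each alkene carbon meets one end of the chain C7, N2, S3: C7-C5 forms and S3-C4 forms, two new bonds. The product has a new five-membered ring of C7, N2, S3, C4 and C5, fused to the carbon ring, with the acetoxy group still on C5. C5-C4 drops to a single bond, and C7-N2 is drawn triple on the left and double on the right.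

As drawn, from left to right, this step is a 1,3-dipolar cycloaddition of a nitrile sulfide to an alkene.

The saddle point and the minima on both sides were optimised at B3LYP-D3(BJ)/def2-SVP, and every other level in these notes is a single point on those geometries. Open for me: how high is the barrier at each level, what is the reaction energy, and how far apart do the levels put the barrier?

Energies are given in electronic energy at B3LYP-D3(BJ)/def2-SVP in the gas phase, unless something else is named, and a barrier is counted from the separated molecules. For the climb to the saddle point the calculation gives a barrier in electronic energy above the separated molecules at B3LYP-D3(BJ)/def2-SVP in the gas phase that comes to 2.2 kcal/mol. The whole step has a reaction energy of -51.1 kcal/mol in electronic energy between the separate, relaxed molecules of the two sides at B3LYP-D3(BJ)/def2-SVP in the gas phase.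

Now the single points, with M06-2X/6-31G(d) next. Here the step has a barrier in electronic energy above the separated molecules at M06-2X/6-31G(d)//B3LYP-D3(BJ)/def2-SVP in the gas phase that comes to 6.1 kcal/mol. Its two ends are separated by a reaction energy of -58.3 kcal/mol in electronic energy between the separate, relaxed molecules of the two sides at M06-2X/6-31G(d)//B3LYP-D3(BJ)/def2-SVP in the gas phase. In electronic energy in the gas phase, the change from B3LYP-D3(BJ)/def2-SVP to M06-2X/6-31G(d)//B3LYP-D3(BJ)/def2-SVP raises the barrier, counted from the separated molecules, by 3.9 kcal/mol.

Then ωB97X-D/def2-SVP. This single point brings a barrier in electronic energy above the separated molecules at ωB97X-D/def2-SVP//B3LYP-D3(BJ)/def2-SVP in the gas phase that comes to 6.5 kcal/mol. For the step as a whole there is a reaction energy of -57.6 kcal/mol in electronic energy between the separate, relaxed molecules of the two sides at ωB97X-D/def2-SVP//B3LYP-D3(BJ)/def2-SVP in the gas phase. In electronic energy in the gas phase, the change from B3LYP-D3(BJ)/def2-SVP to ωB97X-D/def2-SVP//B3LYP-D3(BJ)/def2-SVP raises the barrier, counted from the separated molecules, by 4.4 kcal/mol.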